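`CO[C:7]1=[N:6][C@H:9](O[Si](C)(C)C)[CH2:8]1>>CO[C:7](/[N:6]=[CH:9]/O[Si](C)(C)C)=[CH2:8]`

`CO[C:7]1=[N:6][C@H:9](C2OCCO2)[CH2:8]1>>CO[C:7](/[N:6]=[CH:9]/C1OCCO1)=[CH2:8]`

Taken from left to right as drawn, the one reaction is a four-electron ring opening of a 1-azetine and so is the other.

Common to both reactions is a left-hand side with a four-membered ring of one nitrogen and three carbons, and a right-hand side with an open chain. In the ring, N6 is doubly bonded to C7, C7 bears a methoxy group, C8 is a methylene carbon, and C9 carries one hydrogen and the group that varies. The chain on the right-hand side runs from the methylene end C8 through C7 and N6 to C9. Between the two sides, C8-C9 breaks and the ring is gone. C7-C8 rises to a double bond, N6-C9 rises to a double bond, and C7-N6 drops to a single bond. The changed group is a trimethylsiloxy group in the trimethylsiloxy member, joined to C9 through an oxygen that carries a silicon with three methyl groups. In the 1,3-dioxolan-2-yl member it is a 1,3-dioxolan-2-yl group, joined to C9 through the ring carbon that lies between two oxygens. On the left-hand side this group sits on C9, a ring carbon and one end of the bond that breaks. On the right-hand side it sits on C9 as well, at the end of the chain, on one end of the new double bond to N6.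

The structures of reactants and products were optimised once, in the gas phase, and both media use them; which member has the lower, that is the more negative, reaction energy is said only for differences above 1.0 kcal/mol; the level B3LYP-D3(BJ)/def2-SVP and electronic energy are common to the four reaction energies; right-hand side less left-hand side, taken between the reactant and the product, each at its lowest located minimum: that is either member's reaction energy. In the gas phase the reaction energy of the trimethylsiloxy member is -10.5 kcal/mol and that of the 1,3-dioxolan-2-yl member 4.5 kcal/mol; the difference comes to 15.0 kcal/mol, and the lower value belongs to the trimethylsiloxy member. The reaction energies in a conductor-like polarizable continuum model of acetonitrile are -9.7 kcal/mol (the trimethylsiloxy member) and 4.5 kcal/mol (the 1,3-dioxolan-2-yl member), so that the trimethylsiloxy member lies 14.2 kcal/mol lower. Run the 1,3-dioxolan-2-yl member's reaction forwards and the trimethylsiloxy member's backwards, on paper: the energy of that exchange is the 1,3-dioxolan-2-yl member's reaction energy less the trimethylsiloxy member's. Putting the conductor-like model of acetonitrile in place of the gas phase shifts the trimethylsiloxy member's reaction energy by +0.8 kcal/mol and the 1,3-dioxolan-2-yl member's by 0.0 kcal/mol; with its sign, the difference is +15.0 kcal/mol before and +14.2 kcal/mol after the change, 0.8 kcal/mol apart. From 264 reactions of this class 313 pairs were formed and counted: by size, reaction energies shift by 0.9 kcal/mol in the median and differences change by 0.4 kcal/mol; eight in ten differences change by no more than 0.8 kcal/mol; of 232 pairs with a lower member in the gas phase, that member is still the lower in the conductor-like model of acetonitrile in 218, the other one in none, and the call is too close in 14; this pair was itself counted. On a further pair from this class, take the difference in the conductor-like model of acetonitrile to be its value in the gas phase: within 0.8 kcal/mol of that value eight times out of ten; the lower member stays the lower in 218 of 232 pairs that can be ranked; one reaction energy alone shifts by 0.9 kcal/mol in the median, at least double the 0.4 kcal/mol of a difference; agreement between the two settings is counted; the accuracy of the continuum model is a separate matter. The rule, applied to this pair, misses by 0.8 kcal/mol, within the 0.8 kcal/mol allowed; in the gas phase as in the conductor-like model of acetonitrile, the lower reaction energy belongs to the trimethylsiloxy member.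

How often such an estimate holds was counted on some computed cases of the class; for further cases it may hold less often.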